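The forecaster could see the two reactants, `[H]/N=C(\C)C(C)C=O` and `CO`, the single product `COC(C)C(C)(N)C=O`, and which bonds change between them. It could see no energy, no distance and no geometry of the saddle point. With labels the step reads `[H]/[N:6]=[C:8](\C)[CH:5](C)[CH:1]=O.C[OH:9]>>C[O:9][CH:5](C)[C:8](C)([NH2:6])[CH:1]=O`.

The drawn structures say this much. In the reactant the formyl carbon C1 is bonded to C5, and C5 is bonded to the imine carbon C8. In the product C1 is bonded to C8. So C5-C1 breaks and C8-C1 forms. Methanol is split up between the two sides: O9-H9 breaks, C5-O9 forms, and N6-H9 forms. C8-N6, drawn double in the reactant, drops to a single bond in the product. The reacting atoms make a ring of six atoms at the saddle point.

The forecaster pictured C1 bridging C5 and C8 evenly, like a migrating group in a shift between neighbouring carbons. On that reasoning it expected the C5-C1 bond to be stretched in keeping with such an even bridge. The forecaster thought that the proton would be shared about equally between oxygen and nitrogen, and it guessed the nitrogen-hydrogen distance to suit. With the bonds pictured as equally made and broken, it expected a central transition state. For the barrier, the forecaster reasoned that the nitrogen is not protonated beforehand, so the push for the shift should come from the proton transfer alone. The forecaster judged the formyl group a poor migrating group. It expected the methyl groups to give only some help. From the many bonds changing at once without acid, the forecaster concluded that the barrier should lie where gas-phase rearrangements of this kind would usually lie.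

Now the calculation, geometry before energy. The saddle point shows 1.98 Å for C8-C1 and 2.31 Å for C5-O9 and 1.06 Å for N6-H9 and 1.98 Å for C5-C1 and 1.74 Å for O9-H9 at the transition state. For what follows, by bond order is meant the Wiberg bond order in the IAO basis, by charge the IAO charge, at B3LYP-D3(BJ)/def2-SVP on the data set's geometries. For the migrating carbon the calculation gives C5-C1 with a bond order of 0.38 at the transition state and C8-C1 with a bond order of 0.36. On the proton: O9-H9 has made 86% of its change in bond order, and N6-H9 has made 84% of its change in bond order. On the new bond from methanol's oxygen: C5-O9 has made 25% of its change in bond order. Against the proton transfer, at the transition state, C5-O9 is less advanced than O9-H9. Over the whole set, the several forming and breaking bonds have made 59% of their change in bond order on average at the transition state.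

On the energies, what follows is electronic energy at B3LYP-D3/TZVP in the gas phase wherever nothing else is named, with each barrier counted from the separate reactants, each as the data set optimised it on its own. The energies are the RGD1 data set's own, at B3LYP-D3/TZVP; the set assigned the saddle point to this reaction with a trained classifier and reports no path followed from it at a DFT level; bond orders and charges are ours, at B3LYP-D3(BJ)/def2-SVP on the data set's geometries. For the forward direction the calculation gives a 62.7 kcal/mol barrier in electronic energy at B3LYP-D3/TZVP in the gas phase (above the separate reactants, each as the data set optimised it on its own). Between the two sides it gives a reaction energy in electronic energy at B3LYP-D3/TZVP in the gas phase (between the molecules of the two sides, each as the data set optimised it on its own) that comes to -10.1 kcal/mol. For the way back it gives a 72.8 kcal/mol reverse barrier in electronic energy at B3LYP-D3/TZVP in the gas phase (above the product as the data set optimised it on its own).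

Item by item, then. On the breaking carbon-carbon bond: the blind forecast of 2.05 Å for C5-C1 at the transition state was 0.07 Å too long, which counts as a hit. On the proton at nitrogen: the forecast of 1.25 Å for N6-H9 was 0.19 Å too long. On the position of the saddle point: the blind forecast that the transition state would be central holds: the saddle point is central. On the height: the blind forecast of 45.0 kcal/mol for the barrier in electronic energy at B3LYP-D3/TZVP in the gas phase (above the separate reactants, each as the data set optimised it on its own) was 17.7 kcal/mol too low.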